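The forecaster had the drawn structures, the list of bonds that change, the level and the medium, and not one computed number. The reaction is `[H]/[O+]=[CH:3]\[O:1]/[CH:8]=[CH:6]/[O-].[CH4:2]>>O=[CH:6][CH2:8][O:1][CH:3](O)[CH3:2]`, and partner A is `[H]/[O+]=[CH:3]\[O:1]/[CH:8]=[CH:6]/[O-]`, which bears O1, C3, C6 and C8, and partner B is `[CH4:2]`, which bears C2 and H2. As drawn, partner A carries a protonated formyl carbon, C3, joined through the ether oxygen O1 to C8, and C8 is doubly bonded to C6, which bears the negatively charged oxygen. Partner B has four equal bonds from carbon to hydrogen and nothing else. In the step C2-H2 breaks, C3-C2 forms and C8-H2 forms, and the product is a neutral aldehyde with a hydroxyl group on C3.

The forecaster reasoned that C3 would act as the electrophilic end and C8 as the nucleophilic end of the same molecule. It pictured the small partner handing its methyl group to one end and its hydrogen to the other in a single cyclic event. The forecaster judged that this partner should be a very poor one, because its bond to hydrogen was thought to be strong and nonpolar. It reasoned that the reactivity of the charged partner would pay back only some of that cost, so a very large barrier was expected. On geometry, the forecaster argued that the bond to hydrogen should be clearly stretched before the methyl group could bind, and that the new carbon-carbon contact should still be long. The forecaster thought that a strongly favourable reaction and a demanding bond cleavage would pull in opposite directions, so it expected a saddle point midway along the path.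

Now to the optimised saddle point, starting with the bond that has to give way. The calculation starts from C2-H2 at 1.10 Å at the reactant end of the path and arrives at C2-H2 at 1.36 Å at the transition state. For this bond, the forecast of 1.45 Å for C2-H2 was 0.09 Å too long, which counts as a hit. The hydrogen is on its way to C8, and the structure has C8-H2 at 1.45 Å. The methyl carbon faces C3, with C3-C2 at 2.26 Å. The forecast of 2.15 Å for C3-C2 was 0.11 Å too short, which counts as a hit. The motion across the saddle point belongs to a single imaginary frequency of 1360i cm-1; of the stretching of the three forming and breaking bonds in the imaginary mode, C2-H2 makes up 52%, and of the stretching of the three forming and breaking bonds in the imaginary mode, C8-H2 makes up 48%.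

How far have the bonds come? Here by bond order is meant the Wiberg bond order in the IAO basis, by charge the IAO charge, at B3LYP-D3(BJ)/def2-SVP. On that count, C2-H2 has made 47% of its change in bond order at the transition state, and C8-H2 has made 44% of its change in bond order. For the carbon-carbon contact, C3-C2 has made 33% of its change in bond order. Over the set, the three forming and breaking bonds have made 42% of their change in bond order on average. Regarding the place of the saddle point on the path, the blind forecast that the transition state would be central holds: the transition state is central.

What does it cost to get there? A word on bookkeeping comes before the energies: energies are given in electronic energy at ωB97M-V/def2-TZVP//B3LYP-D3(BJ)/def2-SVP in the gas phase, unless something else is named, and a barrier is counted from the separated molecules. Splitting the cost between the two molecules, the 19.7 kcal/mol of electronic energy to distort partner A, the 26.4 kcal/mol of electronic energy to distort partner B and the electronic interaction energy of -25.5 kcal/mol between them add up to the barrier of 20.6 kcal/mol in electronic energy above the separated molecules at B3LYP-D3(BJ)/def2-SVP in the gas phase. With the two other functionals on the same geometries, the calculation gives a barrier in electronic energy above the separated molecules at M06-2X/def2-TZVP//B3LYP-D3(BJ)/def2-SVP in the gas phase that comes to 19.9 kcal/mol. The reference value is a barrier in electronic energy above the separated molecules at ωB97M-V/def2-TZVP//B3LYP-D3(BJ)/def2-SVP in the gas phase that comes to 18.6 kcal/mol. Against that number, the blind forecast of 52.0 kcal/mol for the barrier in electronic energy above the separated molecules at ωB97M-V/def2-TZVP//B3LYP-D3(BJ)/def2-SVP in the gas phase was 33.4 kcal/mol too high.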